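Bonds to make and break in `O=[N+]([O-])[C:5](/[CH:6]=[CH:8]\[CH:9]=[CH2:1])=[C:4]=[O:3]>>O=[N+]([O-])[C:5]1=[CH:6][CH:8]=[CH:9][CH2:1][C:4]1=[O:3]`: C4-C1 has to be made, no bond has to be broken outright, and the rest are changes of bond order along the chain. The step drawn here, read from left to right, is a six-electron ring closure of a dienylketene to a cyclohexa-2,4-dienone.

Start with the open-chain reactant. The ketene unit is the run C5, C4, O3, drawn with two consecutive double bonds, C4-C5 and C4-O3. C4 carries no hydrogen and no substituent beyond those two neighbours. C5 carries the nitro group, drawn with a formal plus on nitrogen and a formal minus on one oxygen, and it links to the chain through C5-C6, a single bond as drawn. The chain runs on to C6-C8, a double bond drawn cis, with C5 and C9 on the same side. Then comes C8-C9, a single bond, and then C9-C1, a double bond with a methylene end at C1. C6, C8 and C9 each bear one hydrogen, and C1 bears two.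

Now the changes. C4-C1 is the new bond, joining the methylene end of the chain to the ketene carbon that bears O3. C4-C5 drops to a single bond. C5-C6 rises to a double bond. C6-C8 drops to a single bond. C8-C9 rises to a double bond. C9-C1 drops to a single bond. C4-O3 is drawn as a double bond on both sides of the arrow. The nitro group sits on C5 on both sides, and every hydrogen stays on its carbon.

What is new in the product is the six-membered ring of C1, C4, C5, C6, C8 and C9, with C4 now a ring ketone carbon and C1 a ring methylene between C4 and C9.

In this class one molecule passes through the saddle point; level, geometries and harmonic frequencies: B3LYP-D3(BJ)/def2-SVP; an ideal gas, 298.15 K, 1 atm; barriers count from the reactant at its lowest located minimum. Added here are the changes in zero-point energy and thermal enthalpy and the entropy term, which is minus the temperature times the change in entropy. In electronic energy 8.9 kcal/mol, in free energy 10.5 kcal/mol: this reaction's correction comes to +1.6 kcal/mol. By itself the entropy term is +2.5 kcal/mol: on one molecule's way to the saddle point, translation and nearly all rotation stay as they were. In the 66 reactions counted for this class the median correction is +1.3 kcal/mol, four in five from +0.7 kcal/mol to +2.1 kcal/mol; here it lies inside that range. For a further reaction of the class: its electronic barrier plus 1.3 kcal/mol, margin 0.8 kcal/mol: enough in at least four of five counted reactions. This reaction's own sum, 10.2 kcal/mol, misses the computed 10.5 kcal/mol by 0.3 kcal/mol: inside the margin.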